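Here is the problem for today. Take the rearrangement `C[C@:6]12O[C@H:9]1[C@H:4]2[CH:2]=O>>C[C@:6]1([CH:2]=O)O[CH:9]=[CH:4]1`, in which one molecule gives one molecule. How high is the barrier, and what is the reaction energy? For the convention of the answer, energies are given in electronic energy at B3LYP-D3/TZVP in the gas phase, unless something else is named, and a barrier is counted from the reactant as the data set optimised it on its own. The energies are the RGD1 data set's own, at B3LYP-D3/TZVP; the set assigned the saddle point to this reaction with a trained classifier and reports no path followed from it at a DFT level; bond orders and charges are ours, at B3LYP-D3(BJ)/def2-SVP on the data set's geometries.

Now the solution, and you begin with the drawing. What do you see in the reactant `C[C@:6]12O[C@H:9]1[C@H:4]2[CH:2]=O`? Two three-membered rings share one edge, the bond C6-C9. One ring holds the oxygen atom with C6 and C9, the other holds C6, C9 and C4. C6 also carries the methyl group, and C4 carries the aldehyde carbon C2.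

What do you see in the product `C[C@@:6]1([CH:2]=O)[CH:4]=[CH:9]O1`? A single four-membered ring of C6, the oxygen atom, C9 and C4. The aldehyde group now stands on C6.

Set the two drawings side by side and list the changes. The shared edge C6-C9 breaks. The bond C4-C2 breaks, and C6-C2 forms, so the aldehyde group changes its place from C4 to its neighbour C6. The bond C9-C4 rises to a double bond. The four reacting atoms C6, C9, C4 and C2 form a ring of four atoms at the transition state.

That leaves you with questions. How far has each bond come at the saddle point? Is the aldehyde carbon held by both neighbours there? To speak of this you need definitions: the charges are IAO charges and the bond orders are of Wiberg's kind, in the IAO basis, at B3LYP-D3(BJ)/def2-SVP on the data set's geometries.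

Look at the ring edge and the old bond of the aldehyde carbon. The calculation gives this comparison: the bond order of C4-C2 at the transition state, 0.84, is larger than that of C6-C9, 0.32. The distances tell you that C6-C9 at the transition state, 1.85 Å, is longer than C4-C2, 1.55 Å. And the new bond? The calculation finds C6-C2 with a bond order of 0.48 at the transition state, and C6-C2 measuring 1.88 Å. In shares of change, C6-C9 has made 67% of its change in bond order, C6-C2 has made 51% of its change in bond order, and C4-C2 has made 15% of its change in bond order. What of the bond that turns double? The calculation shows C9-C4 with a bond order of 1.41.

Where does the saddle point stand overall? According to the calculation, on average the three forming and breaking bonds stand at 45% of their change in bond order, and this is a central transition state.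

Now the energies. How high is the climb? The calculation gives a barrier of 48.5 kcal/mol in electronic energy at B3LYP-D3/TZVP in the gas phase (above the reactant as the data set optimised it on its own). What separates the two sides? The calculation gives a reaction energy of -30.4 kcal/mol in electronic energy at B3LYP-D3/TZVP in the gas phase (between the molecules of the two sides, each as the data set optimised it on its own). And the way back? For that the calculation gives a reverse barrier of 78.9 kcal/mol in electronic energy at B3LYP-D3/TZVP in the gas phase (above the product as the data set optimised it on its own).

Answer: a barrier of 48.5 kcal/mol in electronic energy at B3LYP-D3/TZVP in the gas phase (above the reactant as the data set optimised it on its own); a reaction energy of -30.4 kcal/mol in electronic energy at B3LYP-D3/TZVP in the gas phase (between the molecules of the two sides, each as the data set optimised it on its own).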